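Which bonds have to be made here, and which broken? You can read the answer off the reaction as drawn: `CS(=O)(=O)[N:2]=[N+:3]=[N-:6].CC(C)(C)OC[C:7]#[CH:8]>>CC(C)(C)OC[c:7]1[n:2](S(C)(=O)=O)[n:3][n:6][cH:8]1`. The step drawn here, read from left to right, is a 1,3-dipolar cycloaddition of an azide to an alkyne.

Take the azide. You have a chain of three nitrogens, N2, N3 and N6. The end nitrogen N2 carries a methanesulfonyl group through its sulfur, and that sulfur also holds a methyl group and two oxygens. As drawn, N3 bears the formal plus charge and N6 the formal minus charge, and N6 carries nothing beyond its neighbour N3.

Now the alkyne. C7 and C8 share the triple bond. C8 is the terminal carbon and bears one hydrogen. C7 bears a methylene group, which links through an oxygen to a tert-butyl group.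

What has to be made? N2-C7 forms, joining the nitrogen with the sulfonyl group to the substituted alkyne carbon. N6-C8 forms, joining the other end of the azide to the terminal carbon. And what has to be broken? No two bonded atoms come apart: C7-C8 and N3-N6 both end up as bonds of the new ring. That ring is five-membered, and in it N2 bears the methanesulfonyl group, C7 the methylene group and C8 its hydrogen.

The two barriers told here count from the separated molecules; in this class two molecules meet at the saddle point; all at B3LYP-D3(BJ)/def2-SVP in the gas phase, the geometries and harmonic frequencies too. The energy that vibrations keep at absolute zero, the zero-point energy, differs between starting point and saddle point: that difference is added to the electronic barrier. In electronic energy the barrier is 6.0 kcal/mol, with zero-point energy 7.4 kcal/mol: this step's correction comes to +1.4 kcal/mol. Over 177 counted steps of the class: a median correction of +0.7 kcal/mol, +0.5 kcal/mol to +0.9 kcal/mol for four in five; this step's correction lies over that range. On a further step of the class add 0.7 kcal/mol to the electronic barrier and keep a margin of 0.2 kcal/mol: that held in at least four of five counted steps. This step's own sum, 6.7 kcal/mol, misses the computed 7.4 kcal/mol by 0.7 kcal/mol: outside the margin. With the geometries unchanged, a better level, ωB97M-V/def2-TZVP, gives this step an electronic barrier of 16.6 kcal/mol.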